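Could you walk me through this step, from its structures to its reaction energy?

Start with what sits at the reacting atoms in the step as drawn: `COC[CH:8]=[CH2:9].Fc1cc(F)cc([C:5](=[O:7])[O:6][OH:3])c1>>COC[C@H:8]1[CH2:9][O:3]1.Fc1cc(F)cc([C:5]([OH:7])=[O:6])c1`.

The step drawn here, read from left to right, is an epoxidation of an alkene by a peracid (the Prilezhaev reaction).

On the left stands an allyl methyl ether. C8 and C9 are the two carbons of its double bond; C8 carries the methoxymethyl group, and C9 is a bare methylene end. Its partner is the peracid. O3 is the terminal oxygen of the peroxy group, holding H3 and joined to O6, and O6 sits on C5, the carbon that also bears the carbonyl oxygen O7 and an aromatic ring with fluorine at both meta positions.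

On the right stand an epoxide and a carboxylic acid. In the epoxide, C9-O3 and C8-O3 are new bonds to the same oxygen, and C9-C8 drops to a single bond. C8, C9 and O3 make up a three-membered ring, and C8 is drawn as a stereocentre with a defined configuration.

In the peracid, the O3-O6 bond is lost, and the O3-H3 bond is lost as well. H3-O7 is a new bond. C5-O7 drops to a single bond and O6-C5 rises to a double bond. On the right, O7 is the hydroxyl oxygen of the acid and O6 is its carbonyl oxygen.

Throughout this class two molecules become two others; the geometries, the harmonic frequencies and the energies all come from one level, B3LYP-D3(BJ)/def2-SVP in the gas phase; for both reaction energies the reactant side's energy is taken off the product side's: a difference between the separate, relaxed molecules of the two sides; free energies are for ideal gases at 298.15 K, each species at 1 atm.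

A correction of +2.1 kcal/mol leads from this step's reaction energy of -48.8 kcal/mol in electronic energy to -46.7 kcal/mol in free energy.

By itself the entropy term is +0.8 kcal/mol: no molecule is gained or lost, so little free motion is traded for vibration or back; zero-point energy and thermal enthalpy make up the other +1.3 kcal/mol of the correction.

Whatever the class, over 2,071 computed steps in which two molecules become two others, the largest with 23 non-hydrogen atoms, around a median of +1.9 kcal/mol, four in five of the corrections lie from +0.1 kcal/mol to +3.7 kcal/mol; so a step of no known class is estimated by its electronic reaction energy plus 1.9 kcal/mol, with 1.8 kcal/mol as the margin. A step run backwards has the opposite correction, though, so that estimate holds only for steps like those counted.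

Within the class, over 503 counted steps, the correction has its median at +1.9 kcal/mol; +1.4 kcal/mol to +2.4 kcal/mol holds four of five; this step lies inside that range.

On a further step of the class the estimate of the reaction energy in free energy is its electronic reaction energy plus 1.9 kcal/mol, give or take 0.5 kcal/mol (how far that range reaches from its median); what the margin covers is the correction's spread, not the error of a reaction energy.

For this step the coarser estimate is -46.9 kcal/mol, the computed value -46.7 kcal/mol: 0.2 kcal/mol away, inside the coarser rule's margin of 1.8 kcal/mol.

The class's rule, worked likewise: -48.8 kcal/mol plus 1.9 kcal/mol gives -46.9 kcal/mol, 0.2 kcal/mol from the computed -46.7 kcal/mol, inside the class's margin of 0.5 kcal/mol; of the two rules neither lands nearer.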